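Exam question: which bonds change when this diazo ketone meets this alkene, and how high is the barrier of that step?

In the diazo ketone `CC(=O)[CH:6]=[N+:2]=[N-:5]`, C6 carries an acetyl group and one hydrogen, and it is joined to N2, which is joined in turn to the terminal nitrogen N5. Two double bonds link this chain of three atoms, N2 bears the formal plus charge and N5 the formal minus charge. The alkene `COC[C:4](C)=[CH2:8]` has two unlike ends on its double bond. C8 is a methylene end with two hydrogens, while C4 bears a methyl group and a methoxymethyl group and has no hydrogen. The acetyl group stands directly on C6, and the ether oxygen stands two bonds away from C4. Neither the carbonyl oxygen nor the ether oxygen is among the atoms whose bonds change.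

The chain thus offers two ends, C6 and N5, and the alkene offers two carbons, C8 and C4. The product `COC[C@@:4]1(C)[N:5]=[N:2][C@@H:6](C(C)=O)[CH2:8]1` shows how they pair: C6 is bonded to C8, and N5 is bonded to C4. Two bonds form, C6-C8 and N5-C4, and no bond breaks. C6-N2 drops to a single bond, and C8-C4 drops to a single bond. N2-N5 is drawn as a double bond on both sides of the arrow. The new ring, as drawn, has five atoms: C4, N5, N2, C6 and C8. In it, C6 keeps its acetyl group and its hydrogen, C4 keeps its methyl and methoxymethyl groups, and C8 is the methylene link between them. The product carries no formal charge. At the saddle point of this step, the reacting atoms form a ring of five atoms.

Each number in a solvent rests on single points at the gas-phase geometries, in electronic energy at B3LYP-D3(BJ)/def2-SVP, and is set against the gas phase; the barrier is counted from the complex of the two partners; up to 0.5 kcal/mol counts as about the same.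

For this step the calculation finds a barrier of 19.8 kcal/mol in the gas phase.

Acetonitrile raises the barrier by 1.3 kcal/mol in the conductor-like model and raises it by 1.0 kcal/mol in SMD.

Toluene raises the barrier by 0.7 kcal/mol in the conductor-like model and raises it by 0.5 kcal/mol in SMD: the second counts as about the same as in the gas phase.

In the conductor-like model the barrier comes out 0.6 kcal/mol higher in acetonitrile than in toluene.

The charges are IAO charges.

The labelled atoms are the diazo carbon C6, the nitrogens N2 and N5, and the alkene carbons C8 and C4: C6-C8 and N5-C4 are the bonds that form, and C6-N2 and C8-C4 each drop to a single bond.

At the transition state the labelled atoms bear 0.30 e less charge, signs aside, than at the reactant end of the path.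

Of every 100 steps computed alike whose labelled atoms bear over 0.10 e less charge, signs aside, at the transition state, acetonitrile in the conductor-like model lowers the barrier in 31, leaves it about the same in 36 and raises it in 33: this step is one of the 33 with the higher barrier; in SMD acetonitrile raises this step's barrier.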